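`Fc1cccc([C:6]2=[CH:8][C@@H:7]3O[C@H:2]2[CH:4]=[CH:3]3)c1`

C7-C3 and C2-C4 are the two bonds to break in `Fc1cccc([C:6]2=[CH:8][C@@H:7]3O[C@H:2]2[CH:4]=[CH:3]3)c1>>Fc1cccc(-[c:6]2[cH:8][cH:7]o[cH:2]2)c1.[CH:3]#[CH:4]`. As drawn, from left to right, this step is a retro-Diels-Alder loss of an alkyne from a 7-oxanorbornadiene to a furan. The left side is one bicyclic molecule, a six-membered carbon ring spanned by a single oxygen atom. That oxygen joins C2 and C7, the two bridgeheads. One carbon bridge runs from C2 through C6 and C8 to C7, with a double bond between C6 and C8. The other runs from C2 through C4 and C3 to C7, with a double bond between C4 and C3. C6 carries a fluorophenyl group, its fluorine meta to the ring bond, and C2, C3, C4, C7 and C8 carry one hydrogen each. The right side holds two molecules. One is a furan with the fluorophenyl group on C6, its five-membered ring running from the oxygen through C2, C6, C8 and C7 back to the oxygen. The other is acetylene, made of C3 and C4 with one hydrogen each. No new pair of atoms is bonded on the product side. C7-C8 and C6-C2 rise to double bonds, C8-C6 drops to a single bond, and C4-C3 rises to a triple bond. A reaction energy is the difference between the separate, relaxed molecules of the two sides; all energies are electronic energies in the gas phase; only the level of the energy changes: the geometries are those of B3LYP-D3(BJ)/def2-SVP. The reaction energy of this step is 15.2 kcal/mol at B3LYP-D3(BJ)/def2-SVP, 10.8 kcal/mol at B3LYP-D3(BJ)/def2-TZVP: the reaction energy shifts by -4.4 kcal/mol. Over 242 counted steps of this class, the shift has a median of -4.5 kcal/mol, eight of ten from -6.1 kcal/mol to -3.8 kcal/mol; this step is among those counted and lies inside that span. As to a further step of the class, its reaction energy at B3LYP-D3(BJ)/def2-SVP less 4.5 kcal/mol stands for the one at B3LYP-D3(BJ)/def2-TZVP, usually to within 1.6 kcal/mol, that span's farthest reach from its median; what the margin covers is the shift's spread among the counted steps, not the error of either level. For this step the rule yields 15.2 kcal/mol less 4.5 kcal/mol, that is 10.7 kcal/mol, where B3LYP-D3(BJ)/def2-TZVP gives 10.8 kcal/mol; the difference, 0.1 kcal/mol, is inside the margin.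

How often such an estimate holds was counted on some computed cases of the class; for further cases it may hold less often.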